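The groups on the reacting atoms can be read from the reaction as drawn, `CS(=O)(=O)[C-:9]([N+:4](C)=[CH2:8])[C:1](C(F)F)=[O:3]>>CS(=O)(=O)[C:9]1=[C:1](C(F)F)[O:3][CH2:8][N:4]1C`. As drawn, from left to right, this step is a ring closure of an acyl azomethine ylide to a 4-oxazoline. The open-chain reactant has its formal negative charge on C9, which bears three substituents: a methylsulfonyl group, the positively charged nitrogen N4 and the carbonyl carbon C1. N4 carries a methyl group and a double bond to the methylene end C8. C1 carries a difluoromethyl group and a double bond to the carbonyl oxygen O3. C8 and O3 stand at the two ends of the chain O3, C1, C9, N4, C8, and the new bond C8-O3 joins them. N4-C8 drops to a single bond, C1-O3 drops to a single bond, and C9-C1 rises to a double bond. The product is a neutral five-membered ring: both formal charges are gone, and C8 is now a methylene group between N4 and O3. Geometries from B3LYP-D3(BJ)/def2-SVP; on them electronic energies in the gas phase, barriers from the reactant at its lowest located minimum. Between M06-2X/def2-TZVP and ωB97M-V/def2-TZVP this step's barrier moves by -2.1 kcal/mol: from 4.6 kcal/mol to 2.5 kcal/mol. In its class the 55 steps computed alike have a median move of -2.7 kcal/mol; the middle eight tenths reach from -2.9 kcal/mol to -2.1 kcal/mol: this step lies at the upper edge of that span. On a next step computed alike the M06-2X/def2-TZVP barrier and the class's median together estimate the barrier that ωB97M-V/def2-TZVP would give, allowance 0.6 kcal/mol: eight of ten or more of the steps counted came within the allowance. Left as they are, this step's two barriers are 2.1 kcal/mol apart; the sum with the median is 1.9 kcal/mol, 0.6 kcal/mol the distance left: within the allowance. This step is one of the 55 steps counted.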